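`CO[C:6]1=[C:4](COC(C)=O)[CH2:2][S:7](=O)(=O)[CH2:8]1>>CO[C:6]([C:4](COC(C)=O)=[CH2:2])=[CH2:8].O=[S:7]=O`

`CO[C:6]1=[C:4](OC(C)C)[CH2:2][S:7](=O)(=O)[CH2:8]1>>CO[C:6]([C:4](OC(C)C)=[CH2:2])=[CH2:8].O=[S:7]=O`

The pair shown is made of two reactions of a single class: from left to right as drawn, a cheletropic loss of sulfur dioxide from a 3-sulfolene to a diene each time.

Both members start from the same frame on the left-hand side: one molecule, a five-membered ring of C2, C4, C6, C8 and S7, with two oxygens on S7, a double bond between C4 and C6, and a methoxy group on C6. The right-hand side of each member holds two molecules: sulfur dioxide, made of S7 and its two oxygens, and an open-chain diene with the carbon chain C2, C4, C6, C8. The bonds C2-S7 and C8-S7 are gone. C2-C4 rises to a double bond, and C6-C8 rises to a double bond as well, with a methylene end at C2 and another at C8. C4-C6 drops to a single bond.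

The one group that changes stands on C4, an atom whose bonds change, on both sides of each reaction. In the acetoxymethyl member it is joined to C4 through its methylene carbon, and the ester oxygen stands one atom beyond that carbon. In the isopropoxy member the group is joined to C4 through its oxygen. On the left-hand side C4 is a ring carbon next to C2 and C6; on the right-hand side it is an inner carbon of the diene, again next to C2 and C6.

Reactants and products keep the structures optimised at B3LYP-D3(BJ)/def2-SVP, where their harmonic frequencies are computed as well; the level B3LYP-D3(BJ)/def2-SVP and the gas phase are common to the four reaction energies; right-hand side less left-hand side, taken between the separate, relaxed molecules of the two sides: that is either member's reaction energy; reaction energies are ranked with their signs, the more negative being the lower, and not ranked at 1.0 kcal/mol or less apart; the conditions behind a free energy are an ideal gas at 1 atm for each molecule, and 298.15 K; two product molecules have more free motion than the one reactant had, and only the free energy counts that gain of entropy.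

In electronic energy, 6.7 kcal/mol is computed as the reaction energy of the acetoxymethyl member, 2.4 kcal/mol as that of the isopropoxy member: a difference of 4.3 kcal/mol, and the isopropoxy member lies lower.

Taken in free energy, the reaction energy is -9.5 kcal/mol in the acetoxymethyl member's case and -13.8 kcal/mol in the isopropoxy member's; the two differ by 4.3 kcal/mol, with the isopropoxy member the lower.

The isopropoxy member's reaction energy less the acetoxymethyl member's equals the energy of an exchange on paper, in which the isopropoxy member's reaction runs forwards and the acetoxymethyl member's backwards.

The step from electronic energy to free energy changes the reaction energy of the acetoxymethyl member by -16.2 kcal/mol and that of the isopropoxy member by -16.2 kcal/mol: the difference stays at -4.3 kcal/mol, the same to the tenth.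

In this class, where 365 pairs of 285 reactions are counted, by size, reaction energies shift by 16.4 kcal/mol in the median and differences change by 0.4 kcal/mol; eight in ten differences change by no more than 0.8 kcal/mol; ranking is possible in electronic energy for 269 pairs: in free energy the ranking comes out the same in 248, opposite in none, too close to call in 21; that count includes this pair.

For a pair of the class that was not counted, carry the difference in electronic energy over unchanged; eight times out of ten the difference in free energy lies within 0.8 kcal/mol of that; of the 269 ranked pairs the ranking survives in 248; for a single reaction energy the median shift is 16.4 kcal/mol, two times the difference's 0.4 kcal/mol or more; agreement between the two settings is counted; the accuracy of the harmonic treatment is a separate matter.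

In this pair the difference is the same to the tenth at both settings, within the rule's 0.8 kcal/mol; the ranking is the same both times: the isopropoxy member lies lower in electronic energy and in free energy.

How often such an estimate holds was counted on some computed cases of the class; for further cases it may hold less often.

The electronic reaction energies are better taken from ωB97M-V/def2-TZVP, which on the same geometries gives +15.9 kcal/mol for the acetoxymethyl member and +11.2 kcal/mol for the isopropoxy member.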